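The question is how high the barrier of the step `C[S:3]Cc1cccc(F)c1.COC(=O)[CH2:6][Br:1]>>COC(=O)[CH2:6][S@+:3](C)Cc1cccc(F)c1.[Br-:1]` is, and what number it takes in each kind of energy, at each level and in each medium that the calculation covers.

S3 carries a methyl group and a benzyl group, and the ring of that benzyl group bears a fluorine atom meta to the benzylic carbon. C6 is a methylene carbon bonded to the carbonyl carbon of the ester group and to Br1. In the same step S3-C6 forms and C6-Br1 breaks. Both reactants are neutral, and the product side holds a sulfonium cation, in which S3 is bonded to three carbon atoms, and a bromide anion. As drawn, from left to right, this step is a bimolecular alkylation of a sulfide by an alkyl halide to a sulfonium salt.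

From these structures one would expect S3 to attack C6 from the side opposite to Br1. The forecaster reasoned that the ester group on C6 would help the transition state through overlap with the carbonyl pi system. It judged that C6 was primary and open to attack, and that bromide was a good leaving group. A soft, polarizable sulfur should pair well with a soft carbon electrophile. The remote fluorine should only weaken the sulfur lone pair slightly. The forecaster concluded that the barrier would be markedly lower than for a plain primary bromide. Charge would be created from neutral reactants, and the forecaster reasoned that the polar continuum would reward the separated ions. A sulfonium salt should be less favoured than an ammonium analogue, but the forecaster expected a step that runs downhill.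

The barrier needs a convention before it needs a number. The level is ωB97M-V/def2-TZVP//B3LYP-D3(BJ)/ma-def2-SVP (with p functions on hydrogen) in a conductor-like polarizable continuum model of acetonitrile and the energies are given in electronic energy, unless something else is named; a barrier is counted from the separated molecules; the geometries were optimised in that medium too. The calculation assigns this saddle point a barrier of 15.8 kcal/mol in electronic energy above the separated molecules at ωB97M-V/def2-TZVP//B3LYP-D3(BJ)/ma-def2-SVP (with p functions on hydrogen) in a conductor-like polarizable continuum model of acetonitrile. The blind forecast of 16.0 kcal/mol for the barrier in electronic energy above the separated molecules at ωB97M-V/def2-TZVP//B3LYP-D3(BJ)/ma-def2-SVP (with p functions on hydrogen) in a conductor-like polarizable continuum model of acetonitrile came out 0.2 kcal/mol too high, which counts as a hit.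

That number belongs to one kind of energy, and the same saddle point has others. The first move leads to a barrier of 16.4 kcal/mol in electronic energy with zero-point energy above the separated molecules at ωB97M-V/def2-TZVP//B3LYP-D3(BJ)/ma-def2-SVP (with p functions on hydrogen) in a conductor-like polarizable continuum model of acetonitrile. Next comes a barrier of 16.6 kcal/mol in enthalpy above the separated molecules at ωB97M-V/def2-TZVP//B3LYP-D3(BJ)/ma-def2-SVP (with p functions on hydrogen) in a conductor-like polarizable continuum model of acetonitrile. The quantity of activation that enters a rate is the difference between the saddle point and its starting point at a chosen temperature and standard state. For this step the calculation has a barrier of 28.5 kcal/mol in free energy (harmonic, 1 atm) above the separated molecules at ωB97M-V/def2-TZVP//B3LYP-D3(BJ)/ma-def2-SVP (with p functions on hydrogen) in a conductor-like polarizable continuum model of acetonitrile. Another treatment of the low modes yields a barrier of 29.9 kcal/mol in free energy (low modes after Grimme, 1 atm) above the separated molecules at ωB97M-V/def2-TZVP//B3LYP-D3(BJ)/ma-def2-SVP (with p functions on hydrogen) in a conductor-like polarizable continuum model of acetonitrile. A change of standard state gives a barrier of 26.7 kcal/mol in free energy (harmonic, 1 M) above the separated molecules at ωB97M-V/def2-TZVP//B3LYP-D3(BJ)/ma-def2-SVP (with p functions on hydrogen) in a conductor-like polarizable continuum model of acetonitrile. The same change with the low-mode treatment gives a barrier of 28.0 kcal/mol in free energy (low modes after Grimme, 1 M) above the separated molecules at ωB97M-V/def2-TZVP//B3LYP-D3(BJ)/ma-def2-SVP (with p functions on hydrogen) in a conductor-like polarizable continuum model of acetonitrile.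

The level can be varied on fixed structures. Keeping the structures of the saddle point and of the minima on both sides as B3LYP-D3(BJ)/ma-def2-SVP (with p functions on hydrogen) gave them, the barrier in electronic energy above the separated molecules in a conductor-like polarizable continuum model of acetonitrile is 7.3 kcal/mol at B3LYP-D3(BJ)/ma-def2-SVP (with p functions on hydrogen), 7.5 kcal/mol at B3LYP-D3(BJ)/def2-TZVP, 16.7 kcal/mol at ωB97X-D/def2-TZVP and 15.8 kcal/mol at ωB97M-V/def2-TZVP.

The continuum itself is the last variable. Going from the gas phase to a conductor-like polarizable continuum model of dichloromethane at B3LYP-D3(BJ)/ma-def2-SVP (with p functions on hydrogen), both on the geometries optimised in a conductor-like polarizable continuum model of acetonitrile, in electronic energy, lowers the barrier, counted from the separated molecules, by 6.0 kcal/mol. Next, going from the gas phase to a conductor-like polarizable continuum model of acetonitrile at B3LYP-D3(BJ)/ma-def2-SVP (with p functions on hydrogen), both on the geometries optimised in a conductor-like polarizable continuum model of acetonitrile, in electronic energy, lowers the barrier, counted from the separated molecules, by 6.9 kcal/mol. Last, going from the gas phase to a conductor-like polarizable continuum model of water at B3LYP-D3(BJ)/ma-def2-SVP (with p functions on hydrogen), both on the geometries optimised in a conductor-like polarizable continuum model of acetonitrile, in electronic energy, lowers the barrier, counted from the separated molecules, by 7.1 kcal/mol.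

It remains to see where the step leads. The step has a reaction energy in electronic energy between the minima at the two ends of the path at ωB97M-V/def2-TZVP//B3LYP-D3(BJ)/ma-def2-SVP (with p functions on hydrogen) in a conductor-like polarizable continuum model of acetonitrile that comes to -5.3 kcal/mol. It also has a reaction energy in electronic energy between the minima at the two ends of the path at B3LYP-D3(BJ)/ma-def2-SVP (with p functions on hydrogen) in a conductor-like polarizable continuum model of acetonitrile that comes to -5.5 kcal/mol. The calculation adds a reaction energy in electronic energy between the separate, relaxed molecules of the two sides at ωB97M-V/def2-TZVP//B3LYP-D3(BJ)/ma-def2-SVP (with p functions on hydrogen) in a conductor-like polarizable continuum model of acetonitrile that comes to -5.9 kcal/mol. The blind forecast of -6.0 kcal/mol for the reaction energy in electronic energy between the separate, relaxed molecules of the two sides at ωB97M-V/def2-TZVP//B3LYP-D3(BJ)/ma-def2-SVP (with p functions on hydrogen) in a conductor-like polarizable continuum model of acetonitrile came out 0.1 kcal/mol too low, which counts as a hit.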